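Groups first, as drawn in `C[N:7]1[C:5](=O)[N:1](O)C[C:3]1=O`: N7 carries a methyl group, N1 a hydroxy group, and C3 and C5 each carry a carbonyl oxygen. C5 is flanked by both nitrogens; C3 is flanked by N7 and the ring's methylene carbon, which also links to N1. The products are `O=[C:3]1C[N:1]1O` and `C[N:7]=[C:5]=O`. In this step a carbon-nitrogen bond forms, two carbon-nitrogen bonds break and a carbon-nitrogen single bond becomes a double bond; the steps of its class, steps that start from one molecule, taken from a public data set and computed anew, all share this pattern of bonds between the same elements. Of a structure only the changing bonds, and which of them have an atom in common, decide on membership; 10 non-hydrogen atoms is the largest member's size.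

The reactant is one five-membered ring with N7, C5, N1, the methylene carbon and C3 as its members. N7-C3 breaks and N1-C5 breaks, which opens the ring at two places. That frees N7, C5, the oxygen on C5 and the methyl group as methyl isocyanate, in which N7-C5 rises to a double bond. N1-C3 forms and closes a new three-membered ring of N1, C3 and the methylene carbon. N1 now bears the hydroxy group, C3 and the methylene carbon; C3 bears its carbonyl oxygen, N1 and the methylene carbon. C5 now bears double bonds to N7 and to its oxygen, and N7 bears the methyl group and C5. At the saddle point the reacting atoms form a ring of four atoms.

Gas phase, electronic energies, barriers from the minimum at the reactant end of the path; the geometries come from B3LYP-D3(BJ)/def2-SVP. From B3LYP-D3(BJ)/def2-SVP to ωB97M-V/def2-TZVP this step's barrier goes from 87.8 kcal/mol to 88.2 kcal/mol: by +0.4 kcal/mol. Among the 162 steps of its class computed alike the median move is +0.1 kcal/mol; between -2.4 kcal/mol and +4.5 kcal/mol lie eight of ten: this step lies inside that span. A small median move, +0.1 kcal/mol: the allowance is what to mind; the barrier at ωB97M-V/def2-TZVP of a next step computed alike is estimated by its barrier at B3LYP-D3(BJ)/def2-SVP with the class's median added, give or take 4.4 kcal/mol: in the class itself that held for eight of ten or more of the steps. If nothing is added, this step's barrier at B3LYP-D3(BJ)/def2-SVP is 0.4 kcal/mol off the one at ωB97M-V/def2-TZVP; the sum with the median, 87.9 kcal/mol, is 0.3 kcal/mol off, within the allowance. The 162 steps counted include this step.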